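Read the groups off the drawing: `[BH3-:9][NH3+:4].COC[C:3](c1ccc(F)cc1)=[O:7]>>[BH2:9][NH2:4].COC[C@@H:3](c1ccc(F)cc1)[OH:7]`. On the left stand two molecules. The ketone `COC[C:3](=[O:7])c1ccc(F)cc1` has its carbonyl carbon, C3, double-bonded to O7 and carrying two further groups: a benzene ring with a fluorine para to the point of attachment, and a methylene that bears a methoxy group. So one neighbour of C3 is a ring carbon and the other is a methylene carbon, with an ether oxygen bonded to that methylene. C3 carries no hydrogen as drawn. The partner `[BH3-:9][NH3+:4]` bears nothing but hydrogens on its two central atoms: three on B9 and three on N4, with a direct bond between B9 and N4, a formal minus charge on B9 and a formal plus charge on N4.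

The step drawn here, read from left to right, is a transfer of two hydrogens from an amine borane to a carbonyl group.

The two hydrogens that travel are named after the atoms they start on. H9 starts on B9, and H4 starts on N4. Reading across the arrow, B9-H9 breaks and a new bond H9-C3 forms, so the boron's hydrogen ends up on the carbonyl carbon. H4-N4 breaks and a new bond H4-O7 forms, so the nitrogen's hydrogen ends up on the carbonyl oxygen. That makes two bonds formed and two broken, and C3-O7 drops to a single bond.

Now the right-hand side. The alcohol `COC[C@H:3]([OH:7])c1ccc(F)cc1` has four different groups on C3: H9, the hydroxyl group of O7, the fluorinated benzene ring and the methoxymethyl group. The drawing gives C3 one definite handedness. The fluorine and the methoxy group are drawn the same on both sides of the arrow, and the ring and the methylene stay attached to C3. The other product, `[BH2:9][NH2:4]`, has two hydrogens on B9 and two on N4, and the formal charges of the starting molecule are gone from the drawing. Each of the two central atoms has given up one named hydrogen, and the ketone has taken up both of them.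

How far a bond has come means the share that it has made of its change in Wiberg bond order between the path's two ends; energies are electronic, at B3LYP-D3(BJ)/def2-SVP, in the gas phase, counted from the complex of the two partners.

The step has a barrier of 13.7 kcal/mol and a reaction energy of -12.6 kcal/mol.

The saddle point has H4-O7 at 1.36 Å (bond order 0.30), H9-C3 at 1.41 Å (bond order 0.39), H4-N4 at 1.15 Å (bond order 0.60) and B9-H9 at 1.36 Å (bond order 0.53).

36%: so far, on the mean, the four forming and breaking bonds have come at the saddle point; over 97 steps of the class, computed alike, the median is 38%, and the middle eight tenths run from 35% to 41%: this step lies at the lower edge of that span, within a point of its end.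

Of these steps the half with a reaction energy of -15.3 kcal/mol or under has its saddle points at a median of 38%, the other half at 39%: within a point of each other: in this class the two halves do not part; this step is of the less downhill half.

Its class beside two others computed alike, in the order of their median reaction energies; each gives that median and the median of how far the bonds have come at the saddle points: 67 steps of the kind an allylboration of an aldehyde: -36.4 kcal/mol, 38%; this step's own class, 97 steps: -15.3 kcal/mol, 38%; 45 steps of the kind a loss of dihydrogen from a cyclohexa-1,4-diene to an arene: -3.4 kcal/mol, 47%.

On a next step of this step's class allow for 3 points to either side of the class's median: eight of ten or more of its steps lie within that.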